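How far can the median of a class stand in for one of its members? I want to test that on a single case. I start with the drawings and leave the energies for later.

The reactant is `N[c:1]1[nH][n:2][cH:7][c:9]1O`. I read it as one ring of five atoms: two nitrogens side by side and three carbons. C1 carries an amino group. C9 carries a hydroxy group. C7 carries a hydrogen and sits between C9 and N2. With labels it is `N[c:1]1[nH][n:2][cH:7][c:9]1O`.

The product is `NC12NN1C=C2O`, with labels `N[C:1]12N[N:2]1[CH:7]=[C:9]2O`. What is new in it? C1 and N2 are now joined. In the reactant they stand apart, with the nitrogen that bears hydrogen between them. So C1-N2 forms, and a small ring of three atoms closes inside the old ring. The product is bicyclic. Nothing breaks as drawn. I count one bond that forms and stop there.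

Now I turn from the case to its relatives. By what do they belong in one set, and over which reactions are the numbers counted?

The class is defined by the bonds that form and change their bond order (C1-N2 forms, and C1-C9 and C9-C7 and C7-N2 change their bond order), by one reactant molecule and by the RGD1 data set, computed anew at B3LYP-D3(BJ)/def2-SVP; nothing else is shared by rule. The numbers of the class are counted over the 43 reactions of this class from the RGD1 data set that we have computed anew, each with a path of our own that joins its two ends.

Before I take in an energy I fix the convention: unless something else is named, an energy here is an electronic energy at ωB97M-V/def2-TZVP on geometries from B3LYP-D3(BJ)/def2-SVP in the gas phase, and a barrier is counted from the minimum at the reactant end of the path.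

What does the class offer as an anchor? It has a median barrier of the class of 95.5 kcal/mol in electronic energy above the minimum at the reactant end of the path. How wide is the spread around it? At one end I find a 10th-percentile barrier of the class of 81.3 kcal/mol. At the other end stands a 90th-percentile barrier of the class of 104.3 kcal/mol. The median is not this reaction's barrier. It is a place to start from.

And the far end of the path? The class has a median reaction energy of the class of 72.7 kcal/mol in electronic energy.

Now the estimate for my case. It is a value borrowed from the other members, and it is told with its miss: the class card's estimate of 95.5 kcal/mol for the barrier in electronic energy above the minimum at the reactant end of the path at ωB97M-V/def2-TZVP//B3LYP-D3(BJ)/def2-SVP in the gas phase, made without this reaction, came out 5.6 kcal/mol too high. How good is such a borrowing across the whole set? The count over the set yields a mean absolute error of 6.6 kcal/mol for the card's own estimate of the barrier in electronic energy (the median of the other members), each member left out in turn.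

Next, the case itself. What does this ring closure cost? The calculation finds an 89.9 kcal/mol barrier in electronic energy above the minimum at the reactant end of the path at ωB97M-V/def2-TZVP//B3LYP-D3(BJ)/def2-SVP in the gas phase. Where does the path end? It ends with a reaction energy of 71.7 kcal/mol in electronic energy between the minima at the two ends of the path at ωB97M-V/def2-TZVP//B3LYP-D3(BJ)/def2-SVP in the gas phase. As for where the saddle point lies on the path, this is an early transition state.

The lengths remain. How close have C1 and N2 come at the top? For the class I note a median C1-N2 length of 1.88 Å at the transition states of the class and a 90th-percentile C1-N2 length of 1.91 Å. For my reaction, the class card's estimate of 1.88 Å for C1-N2 at the transition state, made without this reaction, came out 0.01 Å too short. The optimised saddle point itself has a C1-N2 distance of 1.89 Å at the transition state.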